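The hydrogen member: `[CH2:1]=[N+:2]=[N-:3].COC(=O)C[C:8]#[CH:9]>>COC(=O)C[C:8]1=[CH:9][N:3]=[N:2][CH2:1]1`. The ethyl member: `CC[CH:1]=[N+:2]=[N-:3].COC(=O)C[C:8]#[CH:9]>>CC[C@@H:1]1[N:2]=[N:3][CH:9]=[C:8]1CC(=O)OC`.

The two reactions drawn here belong to one class: read from left to right, each is a 1,3-dipolar cycloaddition of a diazo compound to an alkyne.

Same in both: the alkyne partner, a terminal alkyne. C9 carries a hydrogen, and C8 carries a methylene that links it to the methyl ester. Same too: the diazo unit, with C1 bonded to N2 and N2 bonded to N3, the formal positive charge on N2 and the formal negative charge on N3. The diazo compound of the hydrogen member is diazomethane, with two hydrogens on C1.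

In both members two bonds form, C1-C8 and N3-C9. C1-N2 drops to a single bond, and C8-C9 drops from a triple to a double bond. Nothing is drawn as breaking outright, and the ester and its methylene stay as they are.

The one changed group is on C1: where the hydrogen member has a hydrogen, the ethyl member has an ethyl group. It sits directly on a reacting atom, the carbon that takes on the new bond to C8.

Each product is a ring of five atoms, running C1, N2, N3, C9, C8, with the two nitrogens doubly bonded to each other and a double bond between C8 and C9. The ester side chain stays on C8. In the ethyl member's product C1 is a stereocentre, drawn as one configuration.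

Two barriers that lie 1.0 kcal/mol or less apart count as too close to call; the geometries come from B3LYP-D3(BJ)/def2-SVP for both levels; the two barriers have the same kind of zero: the separated molecules; the kind of energy and the medium stay the same throughout: electronic energy, in the gas phase.

The hydrogen member's barrier stands at 12.1 kcal/mol and the ethyl member's at 10.5 kcal/mol at B3LYP-D3(BJ)/def2-SVP: the ethyl member has the lower barrier, by 1.6 kcal/mol.

The barriers at B3LYP-D3(BJ)/def2-TZVP are 14.8 kcal/mol for the hydrogen member and 13.2 kcal/mol for the ethyl member, a gap of 1.6 kcal/mol with the ethyl member as the lower.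

Between B3LYP-D3(BJ)/def2-SVP and B3LYP-D3(BJ)/def2-TZVP the two barriers move by +2.7 kcal/mol (the hydrogen member) and +2.7 kcal/mol (the ethyl member); the gap, the ethyl member's barrier less the hydrogen member's, stays at -1.6 kcal/mol: unchanged to the tenth.

Across 407 counted pairs of 380 reactions in this class, 2.5 kcal/mol is the median size of a barrier's move and 0.4 kcal/mol that of a gap's; eight of ten gaps move by 1.0 kcal/mol or less; the order that is called at B3LYP-D3(BJ)/def2-SVP, in 282 pairs, stands at B3LYP-D3(BJ)/def2-TZVP in 247, is turned round in 1 and is too close to call in 34; this pair is one of those counted.

With a further pair of the class in view, the gap at B3LYP-D3(BJ)/def2-SVP stands for the gap at B3LYP-D3(BJ)/def2-TZVP, give or take 1.0 kcal/mol in eight cases of ten; a barrier by itself moves by 2.5 kcal/mol in the median, at least twice as far as a gap (0.4 kcal/mol); these numbers are on the change of level alone, not on how true either level is.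

For this pair the gap's move is 0.0 kcal/mol: within the 1.0 kcal/mol that covers eight cases of ten; the pair's order holds: the ethyl member has the lower barrier at B3LYP-D3(BJ)/def2-SVP and at B3LYP-D3(BJ)/def2-TZVP.

How often such an estimate holds was counted on some computed cases of the class; for further cases it may hold less often.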